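`C[C:8]1=[CH:4][C:2](=O)[C@:6]1(C)CC#N`

Four bonds need watching on this drawing, C2-C6, C2-C4, C8-C6 and C4-C8, and all four belong to the ring of the reactant: `C[C:8]1=[CH:4][C:2](=O)[C@:6]1(C)CC#N>>C/[C:8]([CH:4]=[C:2]=O)=[C:6](/C)CC#N`. The step drawn here, read from left to right, is an electrocyclic ring opening of a cyclobutenone to a vinylketene.

Start with what is on the page. The reactant is a four-membered ring of carbon atoms, and going round it you meet C2, C4, C8 and C6, with C6 joined back to C2. C2 is the ketone carbon, and its oxygen is its one substituent. C4 carries a single hydrogen and is tied to C8 by the ring double bond. C8 carries a methyl group. C6 is the saturated carbon of the ring, a quaternary stereocentre with four different neighbours: C2, C8, a methyl group and a cyanomethyl arm. That arm is a methylene with the cyano group at its end, and it stays off the ring.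

Now the bookkeeping of the step. C2-C6 breaks, the one sigma bond lost, and it is the bond between the ketone carbon and the quaternary carbon. C2-C4 rises to a double bond. C8-C6 rises to a double bond. C4-C8 drops to a single bond. No new bond joins atoms that were apart in the reactant, and the methyl groups, the cyanomethyl arm and the carbon-oxygen double bond stay as drawn.

The product is an open chain with no ring. C2 now bears two double bonds, one to oxygen and one to C4, and C6 has stopped being a stereocentre: it is an alkene carbon holding its methyl group and its cyanomethyl arm.

In this class one molecule passes through the saddle point; level, geometries and harmonic frequencies: B3LYP-D3(BJ)/def2-SVP, gas phase; both barriers count from the reactant at its lowest located minimum. The energy that vibrations keep at absolute zero, the zero-point energy, differs between starting point and saddle point: that difference is added. A correction of -1.7 kcal/mol leads from 29.5 kcal/mol in electronic energy to 27.8 kcal/mol with zero-point energy. Over 606 counted reactions of the class: a median of -1.7 kcal/mol, -1.9 kcal/mol to -1.5 kcal/mol for four in five. Among these reactions a correction of -1.7 kcal/mol brought the electronic barrier to the one with zero-point energy, within a margin of 0.2 kcal/mol, in at least four cases in five. Here: 27.8 kcal/mol with the median correction, 27.8 kcal/mol by the calculation: 0.0 kcal/mol apart, inside the margin.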